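`Fc1c(F)c(F)c([C:8]([CH:9]=[C:5]=[O:2])=[O:7])c(F)c1F.[CH:10]#[CH:3]>>Fc1c(F)c(F)c(-[c:8]2[cH:9][c:5](=[O:2])[cH:3][cH:10][o:7]2)c(F)c1F`

`CC(=O)OC[C:8](=[O:7])[CH:9]=[C:5]=[O:2].[CH:10]#[CH:3]>>CC(=O)OC[c:8]1[o:7][cH:10][cH:3][c:5](=[O:2])[cH:9]1`

One class holds both reactions shown: taken from left to right as drawn, either one is a [4+2] cycloaddition of an alpha-oxoketene with an alkyne to a 4H-pyran-4-one.

The single change between the two structures is the group on C8: the pentafluorophenyl member carries a pentafluorophenyl ring there, and the acetoxymethyl member carries an acetoxymethyl group. The left-hand side of each member holds two molecules. One is the alpha-oxoketene, in which C8 is double-bonded to O7 and single-bonded to C9, while C9 is double-bonded to C5 and C5 to O2. The other is the alkyne, whose carbons C3 and C10 share a triple bond. The right-hand side holds one molecule with a six-membered ring. This ring runs from O7 through C8, C9, C5, C3 and C10 back to O7, and O2 stands outside it as the carbonyl oxygen on C5.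

In both members, two bonds form: O7-C10 and C5-C3. No labelled pair of atoms that is bonded on the left-hand side stands unbonded on the right-hand side. C8-C9 rises to a double bond, while O7-C8 and C9-C5 each drop to a single bond. C10-C3, triple on the left-hand side, is a double bond on the right-hand side.

On both sides the group is bonded directly to C8, an atom whose bonds change. On the left-hand side C8 is the carbonyl carbon of the alpha-oxoketene, and on the right-hand side it is the ring carbon between O7 and C9. C8 carries neither new bond, and it stands next to O7, one end of O7-C10.

One definition serves both members: right-hand side less left-hand side, taken between the separate, relaxed molecules of the two sides; at neither level is a structure relaxed again: reactants and products stand as optimised at B3LYP-D3(BJ)/def2-SVP; reaction energies are ranked with their signs, the more negative being the lower, and not ranked at 1.0 kcal/mol or less apart; the reaction energies compared are electronic ones, for the gas phase. Taken at M06-2X/def2-TZVP, the reaction energy is -58.4 kcal/mol in the pentafluorophenyl member's case and -56.9 kcal/mol in the acetoxymethyl member's; the pentafluorophenyl member's reaction energy is the lower of the two, by 1.5 kcal/mol. At ωB97M-V/def2-TZVP, -57.7 kcal/mol is computed as the reaction energy of the pentafluorophenyl member, -56.4 kcal/mol as that of the acetoxymethyl member; the two differ by 1.3 kcal/mol, with the pentafluorophenyl member the lower. The acetoxymethyl member's reaction energy less the pentafluorophenyl member's equals the energy of an exchange on paper, in which the acetoxymethyl member's reaction runs forwards and the pentafluorophenyl member's backwards. The shifts from M06-2X/def2-TZVP to ωB97M-V/def2-TZVP are +0.7 kcal/mol (the pentafluorophenyl member) and +0.5 kcal/mol (the acetoxymethyl member); the difference between the two changes by 0.2 kcal/mol, from +1.5 kcal/mol to +1.3 kcal/mol. From 229 reactions of this class 333 pairs were formed and counted: a pair's difference changes by a median of 0.3 kcal/mol, against 0.5 kcal/mol for a reaction energy alone, both as sizes; in eight pairs out of ten the change is 0.6 kcal/mol or less; 214 pairs can be ranked at M06-2X/def2-TZVP, and at ωB97M-V/def2-TZVP the ranking is unchanged in 202, reversed in none and lost, as too close, in 12; this pair is part of that count. For one more pair from the class, the difference at ωB97M-V/def2-TZVP can be put equal to the one at M06-2X/def2-TZVP, a rule that is off by 0.6 kcal/mol or less eight times out of ten; in 202 of the 214 ranked pairs the lower member stays the same; the 0.3 kcal/mol of a difference compares with 0.5 kcal/mol for a reaction energy on its own: larger, though not double; agreement between the two settings is counted; the accuracy of either level is a separate matter. The rule, applied to this pair, misses by 0.2 kcal/mol, within the 0.6 kcal/mol allowed; at M06-2X/def2-TZVP as at ωB97M-V/def2-TZVP, the lower reaction energy belongs to the pentafluorophenyl member.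

How often such an estimate holds was counted on some computed cases of the class; for further cases it may hold less often.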